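The bonds to be made and broken stand in `[CH:6]#[N+:7][CH2-:2].C[C:5](C)=[CH:9]C#N>>C[C:5]1(C)[CH2:2][N:7]=[CH:6][C@@H:9]1C#N`: C6-C9 forms, C2-C5 forms, and none breaks.

The step drawn here, read from left to right, is a 1,3-dipolar cycloaddition of a nitrile ylide to an alkene.

What are the two molecules? The ylide `[CH:6]#[N+:7][CH2-:2]` is a chain of three heavy atoms: C6 carries one hydrogen and a triple bond to N7, which has a formal positive charge, and C2 is a methylene end with a formal negative charge. The alkene `C[C:5](C)=[CH:9]C#N` has a double bond between C5, which bears two methyl groups, and C9, which bears one hydrogen and the cyano group.

What does the drawn product hold? In `C[C:5]1(C)[CH2:2][N:7]=[CH:6][C@@H:9]1C#N`, C9-C5 drops to a single bond, and the carbon-nitrogen triple bond of the ylide stands as a double bond. The product ring has five atoms: C5, C2, N7, C6 and C9.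

No structure was relaxed in a solvent model: each such model acts on the gas-phase geometries as they are; the zero of every barrier is the separated molecules; the barriers told here are electronic energies, all at B3LYP-D3(BJ)/def2-SVP.

The barrier of this step is 6.0 kcal/mol in the gas phase, 7.2 kcal/mol in a conductor-like polarizable continuum model of acetonitrile, and the shift is +1.2 kcal/mol.

Among the steps counted for the class, 166 in all, this change of medium moves the barrier by +1.8 kcal/mol in the median; +0.8 kcal/mol to +2.7 kcal/mol covers eight of ten steps; this step belongs to those counted and lies within that span.

For a further step that belongs to this class, its barrier in the gas phase plus 1.8 kcal/mol stands for the one in the conductor-like model of acetonitrile, the margin being 1.0 kcal/mol, the farthest that the span runs from its median; such a margin leaves the continuum model's own error aside; with 1.0 kcal/mol of margin on 1.8 kcal/mol, eight cases of ten share the sign of the shift, while its size runs from +0.8 kcal/mol to +2.7 kcal/mol.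

Worked through for this step, 6.0 kcal/mol plus 1.8 kcal/mol equals 7.8 kcal/mol, and the calculation in the conductor-like model of acetonitrile has 7.2 kcal/mol; the gap, 0.6 kcal/mol, lies inside the margin; with nothing added the gap would be 1.2 kcal/mol.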